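The question is how high the barrier of the step below comes out at three levels of theory, and how far each of two levels shifts it against the level that supplied the geometries.

In `c1ccc(-[c:9]2[cH:1][cH:2]o[cH:3]2)cc1` a phenyl group sits on C9 of the five-membered furan ring. C3, one of the two carbons bonded to the ring oxygen, is the direct neighbour of C9; the other such carbon, C2, has C1 between it and C9. In `[O:4]=[CH:7]c1ncco1` the aldehyde carbon C7 is double-bonded to O4 and carries the oxazole ring, attached at the ring carbon between oxygen and nitrogen. The reaction as drawn is `c1ccc(-[c:9]2[cH:1][cH:2]o[cH:3]2)cc1.c1coc([CH:7]=[O:4])n1>>c1ccc([C:9]2=[CH:1][C@@H:2]3O[C@H:3]2[O:4][C@@H:7]3c2ncco2)cc1`. The step drawn here, read from left to right, is a hetero-Diels-Alder reaction of a diene with a heterodienophile.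

Two bonds form, C2-C7 and C3-O4. C7-O4 drops to a single bond, as do C2-C1 and C9-C3, and C1-C9 rises to a double bond. The saddle point and the minima on both sides were optimised at B3LYP-D3(BJ)/def2-SVP, where the reacting atoms of the saddle point form a ring of six atoms, endo. Every other level is a single point on those structures. How high is the barrier at each level, and what is the size and direction of each shift?

What follows is electronic energy at B3LYP-D3(BJ)/def2-SVP in the gas phase, with each barrier counted from the separated molecules, wherever nothing else is named. The step has to pass a 19.9 kcal/mol barrier at B3LYP-D3(BJ)/def2-SVP in the gas phase, in electronic energy, above the separated molecules. The single point that changes the basis set alone gives an 18.6 kcal/mol barrier at B3LYP-D3(BJ)/6-31G(d)//B3LYP-D3(BJ)/def2-SVP in the gas phase, in electronic energy, above the separated molecules. The single point with another functional and another basis set gives a 21.2 kcal/mol barrier at M06-2X/def2-TZVP//B3LYP-D3(BJ)/def2-SVP in the gas phase, in electronic energy, above the separated molecules.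

Now the reaction energies, in the same order of levels. The step carries a 4.4 kcal/mol reaction energy at B3LYP-D3(BJ)/def2-SVP in the gas phase, in electronic energy, between the separate, relaxed molecules of the two sides. The first single point gives a 2.2 kcal/mol reaction energy at B3LYP-D3(BJ)/6-31G(d)//B3LYP-D3(BJ)/def2-SVP in the gas phase, in electronic energy, between the separate, relaxed molecules of the two sides. The second single point gives a 1.1 kcal/mol reaction energy at M06-2X/def2-TZVP//B3LYP-D3(BJ)/def2-SVP in the gas phase, in electronic energy, between the separate, relaxed molecules of the two sides.

The shifts of the barrier remain, taken against the level of the geometries. For the first single point, going from B3LYP-D3(BJ)/def2-SVP to B3LYP-D3(BJ)/6-31G(d)//B3LYP-D3(BJ)/def2-SVP, in electronic energy in the gas phase, lowers the barrier, counted from the separated molecules, by 1.3 kcal/mol. For the second single point, going from B3LYP-D3(BJ)/def2-SVP to M06-2X/def2-TZVP//B3LYP-D3(BJ)/def2-SVP, in electronic energy in the gas phase, raises the barrier, counted from the separated molecules, by 1.3 kcal/mol.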